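`CO[Si:3]C.C[Si](C)(C)C[SiH3:5]`

Look first at the two silicon atoms that react. Si3 carries a methoxy group and a methyl group, and nothing else. Si5 carries three hydrogens, one of them named H5, and a methylene group, and that methylene leads on to a silicon with three methyl groups. Here is the reaction as drawn: `CO[Si:3]C.C[Si](C)(C)C[SiH3:5]>>CO[Si@H:3](C)[SiH2:5]C[Si](C)(C)C`.

What has to change? Two bonds form, Si3-Si5 and Si3-H5, and one breaks, Si5-H5. So H5 passes from Si5 to Si3, and Si3 ends with four different groups around it: methoxy, methyl, the former H5 and Si5. The step drawn here, read from left to right, is an insertion of a silylene into the Si-H bond of a hydrosilane.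

Where do the structures come from? The saddle point and the minima on both sides were optimised at B3LYP-D3(BJ)/def2-SVP, and every other level here is a single point on those geometries. That leaves you two questions. How high is the barrier of this step? And how far does the number differ from one level to the next?

The setting, unless another is named: electronic energy, B3LYP-D3(BJ)/def2-SVP, the gas phase, with a barrier measured from the separated molecules. Start with the level of the geometry: the step carries a 7.6 kcal/mol barrier above the separated molecules, in electronic energy at B3LYP-D3(BJ)/def2-SVP in the gas phase. Now take the next level, where you find a 2.0 kcal/mol barrier above the separated molecules, in electronic energy at PBE0-D3(BJ)/def2-SVP//B3LYP-D3(BJ)/def2-SVP in the gas phase. And the third level? Here the step has a 7.6 kcal/mol barrier above the separated molecules, in electronic energy at ωB97X-D/def2-SVP//B3LYP-D3(BJ)/def2-SVP in the gas phase.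

What about the two ends of the step? At the level of the geometry, the step comes with a -42.2 kcal/mol reaction energy between the separate, relaxed molecules of the two sides, in electronic energy at B3LYP-D3(BJ)/def2-SVP in the gas phase. Next comes a -46.5 kcal/mol reaction energy between the separate, relaxed molecules of the two sides, in electronic energy at PBE0-D3(BJ)/def2-SVP//B3LYP-D3(BJ)/def2-SVP in the gas phase. The third entry is a -44.0 kcal/mol reaction energy between the separate, relaxed molecules of the two sides, in electronic energy at ωB97X-D/def2-SVP//B3LYP-D3(BJ)/def2-SVP in the gas phase.

Now set each level beside the one that produced the geometries. Which way does each shift go, and by how much? For the barrier, going from B3LYP-D3(BJ)/def2-SVP to PBE0-D3(BJ)/def2-SVP//B3LYP-D3(BJ)/def2-SVP, in electronic energy in the gas phase, lowers the barrier, counted from the separated molecules, by 5.6 kcal/mol. As for the third level, going from B3LYP-D3(BJ)/def2-SVP to ωB97X-D/def2-SVP//B3LYP-D3(BJ)/def2-SVP, in electronic energy in the gas phase, moves the barrier, counted from the separated molecules, by 0.0 kcal/mol: the two values count as about the same.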